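`CO[C@H:8]1[CH:6]=[C:7](C(=O)N(C)C)[C:3]1=O>>CO/[CH:8]=[CH:6]/[C:7](C(=O)N(C)C)=[C:3]=O`

`CO[C@H:8]1[CH:6]=[C:7](Br)[C:3]1=O>>CO/[CH:8]=[CH:6]/[C:7](Br)=[C:3]=O`

The two reactions drawn here belong to one class: read from left to right, each is an electrocyclic ring opening of a cyclobutenone to a vinylketene.

What stays the same in both: the ring, the methoxy group and every bond that changes. Each reactant is a four-membered all-carbon ring with one ring double bond, a ketone carbonyl, and a methoxy group on the one saturated ring carbon. Labels, alike in both members: C3 is the carbonyl carbon, C8 the stereocentre with the methoxy group and a hydrogen, C6 and C7 the two alkene carbons, with a hydrogen on C6. C3-C8 breaks, and that opens the ring. No new bond joins atoms that were apart. In the same step C3-C7 rises to a double bond, C6-C8 rises to a double bond, and C7-C6 drops to a single bond. The one thing changed is the group on C7: the dimethylcarbamoyl member has a dimethylcarbamoyl group there, attached through its carbonyl carbon; the bromo member has a bromine atom. C7 is bonded to C3, one end of the breaking bond, which puts the group next to that end, on a carbon whose two ring bonds both change order. The products are open-chain vinylketenes: C3 is the ketene carbon with its oxygen, C7 the ketene's other carbon, carrying the group, and the methoxy group sits on C8, now an alkene carbon.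

No lower barrier is named where the two lie within 1.0 kcal/mol; the energies at both levels rest on the geometries optimised at B3LYP-D3(BJ)/def2-SVP; all barriers here are electronic energies in the gas phase; both members' barriers are counted from the reactant at its lowest located minimum. The barriers at M06-2X/def2-TZVP are 22.2 kcal/mol for the dimethylcarbamoyl member and 25.3 kcal/mol for the bromo member: the two lie 3.1 kcal/mol apart, and the dimethylcarbamoyl member has the lower barrier. At ωB97M-V/def2-TZVP one finds a barrier of 23.5 kcal/mol for the dimethylcarbamoyl member and of 26.3 kcal/mol for the bromo member, a gap of 2.8 kcal/mol with the dimethylcarbamoyl member as the lower. With the change of level the dimethylcarbamoyl member's barrier moves by +1.3 kcal/mol and the bromo member's by +1.0 kcal/mol; the gap, the bromo member's barrier less the dimethylcarbamoyl member's, goes from +3.1 kcal/mol to +2.8 kcal/mol: a move of 0.3 kcal/mol. With 350 pairs of 307 reactions of this class counted, 0.8 kcal/mol is the median size of a barrier's move and 0.2 kcal/mol that of a gap's; eight of ten gaps move by 0.4 kcal/mol or less; where the gap is called at M06-2X/def2-TZVP, in 223 pairs, the order holds at ωB97M-V/def2-TZVP in 205, turns in none and is too close to call in 18; the count takes in this pair too. As for a further pair of this class, carry the gap over from M06-2X/def2-TZVP to ωB97M-V/def2-TZVP unchanged and allow 0.4 kcal/mol, which covers eight cases of ten; the barriers themselves move at least twice as far: 0.8 kcal/mol in the median against 0.2 kcal/mol; these numbers leave aside how near either level comes to the truth. This pair's own move of the gap, 0.3 kcal/mol, lies within the 0.4 kcal/mol that covers eight cases of ten; the dimethylcarbamoyl member has the lower barrier at M06-2X/def2-TZVP and at ωB97M-V/def2-TZVP alike: the order holds.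

How often such an estimate holds was counted on some computed cases of the class; for further cases it may hold less often.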